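`c1coc([C+]([CH:1]=[CH2:7])[CH:2]=[CH2:9])c1>>c1coc(C2=[CH:2][CH2:9][CH2:7][CH+:1]2)c1`

`Fc1ccc([C+]([CH:1]=[CH2:7])[CH:2]=[CH2:9])cc1>>Fc1ccc(C2=[CH:2][CH2:9][CH2:7][CH+:1]2)cc1`

Read from left to right, both reactions drawn here are of one class: each is a 4 pi electrocyclic ring closure of a pentadienyl cation.

Same in both: a cation whose formal positive charge sits on a central, unlabelled carbon, with two vinyl arms attached to it. One arm runs from C1 to C7, the other from C2 to C9; each is drawn as a double bond ending in a methylene carbon. In the 2-furyl member and the 4-fluorophenyl member alike, C7-C9 forms and joins those two ends. No bond breaks. C7-C1 drops to a single bond, and C2-C9 drops to a single bond. In the drawn products, the double bond lies between C2 and the central carbon, and the formal positive charge stands on C1.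

The one thing changed is the group on the central carbon. The 2-furyl member carries a furan ring, bound through the carbon next to its oxygen. The 4-fluorophenyl member carries a benzene ring with fluorine opposite the point of attachment. Note for later: the group sits on neither end of the new bond. Its carbon is next to C1 and C2, and C7 and C9 stand one atom further out on each arm.

Each product is a five-membered all-carbon ring cation, with the group still attached to it.

The two barriers have the same kind of zero: the reactant at its lowest located minimum; gaps of 1.0 kcal/mol or less are left uncalled; one set of geometries, from the gas phase, serves both media; the kind of energy and the level stay the same throughout: electronic energy, at B3LYP-D3(BJ)/def2-SVP.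

In the gas phase one finds a barrier of 19.4 kcal/mol for the 2-furyl member and of 14.9 kcal/mol for the 4-fluorophenyl member; the 4-fluorophenyl member's is the lower by 4.5 kcal/mol.

In a conductor-like polarizable continuum model of acetonitrile, the 2-furyl member has a barrier of 16.2 kcal/mol and the 4-fluorophenyl member one of 10.3 kcal/mol; the gap is 5.9 kcal/mol, and the lower barrier is the 4-fluorophenyl member's.

With the change of medium the 2-furyl member's barrier moves by -3.2 kcal/mol and the 4-fluorophenyl member's by -4.6 kcal/mol: the gap (the 4-fluorophenyl member's barrier less the 2-furyl member's) goes from -4.5 kcal/mol to -5.9 kcal/mol and so moves by 1.4 kcal/mol.

Taking the counted pairs of the class together, 72 pairs of 38 reactions, by size, the median move is 3.6 kcal/mol for a barrier and 1.1 kcal/mol for a gap, and eight gaps of ten move by 2.2 kcal/mol or less; where the gap is called in the gas phase, in 61 pairs, the order holds in the conductor-like model of acetonitrile in 56, turns in none and is too close to call in 5; the class's count takes in this pair too.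

Where a further pair of the class comes in, the gap in the gas phase stands for the gap in the conductor-like model of acetonitrile, give or take 2.2 kcal/mol in eight cases of ten; against a gap's 1.1 kcal/mol, a barrier's own median move is 3.6 kcal/mol: twice as much or more; the 2.2 kcal/mol comes from the spread of the gaps' moves and says nothing of the error of the continuum model.

The gap of this pair moves by 1.4 kcal/mol, which lies within the 2.2 kcal/mol that covers eight cases of ten; the pair's order holds: the 4-fluorophenyl member has the lower barrier in the gas phase and in the conductor-like model of acetonitrile.

How often such an estimate holds was counted on some computed cases of the class; for further cases it may hold less often.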